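Two bonds have to form in `Clc1ccccc1[N:7]=[N+:9]=[N-:5].C[C:1]([N+](=O)[O-])=[CH2:4]>>C[C@:1]1([N+](=O)[O-])[N:7](c2ccccc2Cl)[N:9]=[N:5][CH2:4]1`: N7-C1 and N5-C4. The drawing shows no bond that breaks outright. In the same step C1-C4 drops to a single bond, and N7-N9 drops to a single bond.

As drawn, from left to right, this step is a 1,3-dipolar cycloaddition of an azide to an alkene.

Partner A is `[N-:5]=[N+:9]=[N:7]c1ccccc1Cl`, which bears N5, N7 and N9, and partner B is `[CH2:4]=[C:1](C)[N+](=O)[O-]`, which bears C1 and C4.

Which groups sit on the reacting atoms? C1 carries a methyl group and the nitro group, while C4 is a methylene end. N7 carries the benzene ring, which has chlorine on the carbon next to the point of attachment, and N5 is the terminal nitrogen of the azide. The two new bonds close a ring of five atoms: N7, N9, N5, C4 and C1.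

Does the path stop at an intermediate on the way? The path runs in one stage.

How long are the new bonds at the saddle point? The optimised structure has lengths of 2.17 Å for N7-C1 and 2.00 Å for N5-C4 at the transition state. For comparison, the path ends with N7-C1 at 1.43 Å at the product end of the path and N5-C4 at 1.47 Å.

How far has each new bond come in terms of bonding? Here charges are IAO charges and bond orders are Wiberg bond orders in the IAO basis, at B3LYP-D3(BJ)/def2-SVP. In these terms, N7-C1 stands at 28% of its change in bond order at the transition state, and N5-C4 stands at 45% of its change in bond order.

And the two bonds that drop to single bonds? The saddle point has a bond order of 1.39 for N7-N9 and a bond order of 1.45 for C1-C4.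

Where between reactant and product does this structure lie? This is an early transition state, and on average the two forming bonds stand at 36% of their change in bond order at the transition state.

Which partner gives electrons? The frontier orbitals come first: the gap from the HOMO of partner A to the LUMO of partner B at B3LYP-D3(BJ)/def2-SVP, 3.9 eV, is smaller than the gap from the HOMO of partner B to the LUMO of partner A at B3LYP-D3(BJ)/def2-SVP, 6.8 eV. The calculation then places a net charge of 0.01 e on partner A at the transition state and a net charge of -0.01 e on partner B at the transition state.

What does it cost to bend each partner into shape? For the energies, unless something else is named, an energy here is a free energy (harmonic, 1 M) at ωB97X-D/def2-TZVP on geometries from B3LYP-D3(BJ)/def2-SVP in the gas phase, and a barrier is counted from the complex of the two partners. On the cost itself, the electronic distortion energy of partner B at B3LYP-D3(BJ)/def2-SVP in the gas phase, 8.9 kcal/mol, is smaller than that of partner A, 22.5 kcal/mol. With the attraction between the bent partners included, the 22.5 kcal/mol of electronic energy to distort partner A, the 8.9 kcal/mol of electronic energy to distort partner B and the electronic interaction energy of -22.5 kcal/mol between them add up to the barrier of 8.9 kcal/mol in electronic energy above the separated molecules at B3LYP-D3(BJ)/def2-SVP in the gas phase.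

How high is the climb in free energy? The calculation gives a barrier in free energy (harmonic, 1 M) above the complex of the two partners at ωB97X-D/def2-TZVP//B3LYP-D3(BJ)/def2-SVP in the gas phase that comes to 26.5 kcal/mol.

Where does the step end? In the computed profile it ends with a -16.9 kcal/mol reaction energy in free energy (harmonic, 1 M) between the minima at the two ends of the path at ωB97X-D/def2-TZVP//B3LYP-D3(BJ)/def2-SVP in the gas phase.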